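What happens, bond by bond, when this sulfide meets this peracid, and how high is the climb?

Two bonds have to form and two have to break in `CCOC(=O)CC[S:2]C.C[C:5](=[O:7])[O:1][OH:4]>>CCOC(=O)CC[S@@:2](C)=[O:4].C[C:5]([OH:7])=[O:1]`: S2-O4 and H4-O7 are the new bonds, while O4-H4 and O4-O1 are lost. Read it off the drawing atom by atom. On the left, S2 carries a methyl group and a chain of two methylene carbons that ends in an ethyl ester. In the peracid `C[C:5](=[O:7])[O:1][OH:4]`, C5 carries a methyl group and O7 as its carbonyl oxygen, O1 links C5 to O4, and H4 is bonded to O4. On the right, O4 is bonded to S2 in the sulfoxide `CCOC(=O)CC[S@@:2](C)=[O:4]`, and the former H4 is bonded to O7 in the acid `C[C:5](=[O:1])[OH:7]`. At C5 the drawing changes as well: O1-C5 rises to a double bond and C5-O7 drops to a single bond. So O4 passes from O1 to S2, and H4 passes from O4 to O7.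

As drawn, from left to right, this step is an oxidation of a sulfide or thiophene at sulfur by a peracid. The barrier is computed for the neutral sulfide and the neutral peracid in the gas phase, so it gives no rate, and this step alone does not show how a sulfide compares with its sulfoxide.

Two things stay open: where the transition state lies and in what order the bonds change. The setting, unless another is named: electronic energy, B3LYP-D3(BJ)/def2-SVP, the gas phase, with a barrier measured from the complex of the two partners. Bond orders are Wiberg bond orders in the IAO basis and charges are IAO charges.

Now follow the path from the reactant end, keeping your eye on S2, O4, O1 and H4. Once 3% of the stretch of the path in which the bonds change lies behind, the electronic energy at B3LYP-D3(BJ)/def2-SVP in the gas phase has come to 7.8 kcal/mol above the complex of the two partners; S2-O4 measures 2.51 Å (bond order 0.12), H4-O7 measures 1.79 Å (0.09), O4-H4 measures 0.99 Å (0.75), O4-O1 measures 1.52 Å (0.85).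

Where does the transition state lie? The transition state comes at 31% of the stretch of the path in which the bonds change. Look again at S2-O4 and O4-O1. Once 31% of the stretch of the path in which the bonds change lies behind, the electronic energy at B3LYP-D3(BJ)/def2-SVP in the gas phase has come to 11.5 kcal/mol above the complex of the two partners; S2-O4 measures 2.23 Å (bond order 0.40), H4-O7 measures 1.70 Å (0.12), O4-H4 measures 1.00 Å (0.74), O4-O1 measures 1.79 Å (0.55). The point at 31% of that stretch is not the path's end: its energy stands 49.6 kcal/mol above the minimum at the product end of the path. The step has a reaction energy of -38.1 kcal/mol in electronic energy between the minima at the two ends of the path at B3LYP-D3(BJ)/def2-SVP in the gas phase.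

How high is the barrier? The calculation gives the step a barrier that comes to 11.5 kcal/mol in electronic energy above the complex of the two partners at B3LYP-D3(BJ)/def2-SVP in the gas phase. Beside it stands a barrier that comes to 20.0 kcal/mol in electronic energy above the complex of the two partners at ωB97M-V/def2-TZVP//B3LYP-D3(BJ)/def2-SVP in the gas phase.

How far have the bond changes come at the transition state? Judged by how far the bond changes have come at the transition state, 23% on average (under 40% early, over 60% late), the transition state is early; the per cent of the stretch says where it lies on the way, which is another measure. Which bonds stand further along at that point? O4-O1 is further along than O4-H4 at the transition state, and at the transition state, S2-O4 is further along than O4-H4.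

Do the bonds change together or one after the other? Along the path O4-O1 changes before O4-H4, and along the path S2-O4 changes before O4-H4. Along the path O4-O1 changes before H4-O7, and along the path S2-O4 changes before H4-O7. Along the path H4-O7 and O4-H4 change together. Along the path the bonds change in one stage.

Take the oxygen that travels: watch O4-O1 and S2-O4. O4-O1 has made half of its change by 36% of the stretch of the path in which the bonds change, and S2-O4 has made half of its change by 47% of that stretch. Now the hydrogen, H4 between O4 and O7. H4-O7 has made half of its change by 88% of that stretch, and O4-H4 has made half of its change by 89% of that stretch. The def2-SVP basis is too small for the bonds of oxidised sulfur. For steps of this kind the more reliable ωB97M-V/def2-TZVP puts the reaction energy about 10 kcal/mol lower than B3LYP-D3(BJ)/def2-SVP does, which would make it about -48 kcal/mol for this step.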